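What sits on the reacting atoms? In `C[C:2]#[N+:7][O-:3]` a methyl group stands on C2, C2 is bonded to N7, and N7 is bonded to the terminal oxygen O3, which bears the formal negative charge. In `O=[N+]([O-])/[CH:5]=[CH:9]/C1CC1` each alkene carbon bears one group: C5 the nitro group, C9 a cyclopropyl ring.

What has to be settled next is the orientation. C2 and O3 must each find one alkene carbon, and there are two ways to pair them. On the path called nitro-bearing carbon at carbon, `C[C:2]#[N+:7][O-:3].O=[N+]([O-])/[CH:5]=[CH:9]/C1CC1>>C[C:2]1=[N:7][O:3][C@@H:9](C2CC2)[C@@H:5]1[N+](=O)[O-]`, C2-C5 forms and O3-C9 forms. On the path called nitro-bearing carbon at oxygen, `C[C:2]#[N+:7][O-:3].O=[N+]([O-])/[CH:5]=[CH:9]/C1CC1>>C[C:2]1=[N:7][O:3][C@H:5]([N+](=O)[O-])[C@H:9]1C1CC1`, C2-C9 forms and O3-C5 forms. In either case C5-C9 drops to a single bond, C2-N7 drops from a triple to a double bond, and the reacting atoms make a ring of five atoms at the transition state.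

Can the drawings alone say anything about the two pairings? The forecaster reasoned that O3 would carry the nucleophilic character of the dipole and that C2 would be its electrophilic end. It reasoned that the nitro group would make the remote carbon C9 the electrophilic site of the alkene. The forecaster thought that the cyclopropyl ring would stabilize positive charge on C9. C5 should accumulate negative charge and should pair with C2. The forecaster expected that the nitro-bearing carbon at carbon path would have the lower barrier. It expected a clear but moderate gap to the other path.

For the energies, the level is ωB97M-V/def2-TZVP//B3LYP-D3(BJ)/def2-SVP in the gas phase and the energies are given in electronic energy, unless something else is named; a barrier is counted from the separated molecules. Concerning the ordering of the two paths, the blind forecast that the nitro-bearing carbon at carbon path would have the lower barrier holds: the barrier in electronic energy above the separated molecules at ωB97M-V/def2-TZVP//B3LYP-D3(BJ)/def2-SVP in the gas phase on the nitro-bearing carbon at oxygen path, 14.8 kcal/mol, is higher than that on the nitro-bearing carbon at carbon path, 10.9 kcal/mol. The blind forecast of 2.5 kcal/mol for the gap by which the nitro-bearing carbon at carbon path would lie below the other, both barriers taken in electronic energy above the separated molecules at ωB97M-V/def2-TZVP//B3LYP-D3(BJ)/def2-SVP in the gas phase, came out 1.4 kcal/mol too small, which counts as a hit. Put as one difference, the barrier in electronic energy above the separated molecules at ωB97M-V/def2-TZVP//B3LYP-D3(BJ)/def2-SVP in the gas phase of the nitro-bearing carbon at oxygen path lies 3.9 kcal/mol above that of the nitro-bearing carbon at carbon path. On the computed barriers, the nitro-bearing carbon at carbon path is favoured over the nitro-bearing carbon at oxygen path, of the paths computed.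

A difference in barriers leaves open what differs at the saddle points. What has to be known there is how far each path has travelled, and how evenly. Bond orders are Wiberg bond orders in the IAO basis and charges are IAO charges, at B3LYP-D3(BJ)/def2-SVP. On position along the path, the transition state is early in both paths. The two paths are about the same in the mean share of their change in bond order that the two forming bonds have made and the charge on C2, all at the transition state.

The next question is balance: do the two forming bonds keep pace on each path? O3-C9 and C2-C5 are about equally far along at the transition state of the nitro-bearing carbon at carbon path. Across the fork, the synchronicity at the transition state of the nitro-bearing carbon at oxygen path, 0.75, is smaller than that at the transition state of the nitro-bearing carbon at carbon path, 1.00.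

And the charges on the atoms that carry the forming bonds? The calculation places -0.32 e on O3 at the transition state of the nitro-bearing carbon at carbon path, -0.15 e on C5 and -0.05 e on C9. The rival saddle point has -0.30 e on O3 at the transition state of the nitro-bearing carbon at oxygen path, -0.13 e on C9 and -0.09 e on C5.

What of the products? They differ in where the nitro group stands: on the ring carbon next to C2, or on the ring carbon next to O3, with the cyclopropyl group on the other. The reaction energy in electronic energy between the separate, relaxed molecules of the two sides at ωB97M-V/def2-TZVP//B3LYP-D3(BJ)/def2-SVP in the gas phase on the nitro-bearing carbon at carbon path, -45.9 kcal/mol, is higher than that on the nitro-bearing carbon at oxygen path, -48.1 kcal/mol.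

One check remains: what do the two barriers come to with the method used for the geometries? The barrier in electronic energy above the separated molecules at B3LYP-D3(BJ)/def2-SVP in the gas phase on the nitro-bearing carbon at carbon path, 6.5 kcal/mol, is lower than that on the nitro-bearing carbon at oxygen path, 10.4 kcal/mol.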